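How high is the barrier when the ester group moves around this ring, and what does the transition state look like?

Let's begin with a forecaster who could see the structures and which bonds change, and who could see no number from the calculation. The step as drawn is `CO[C:9](=O)[C@:7]1(C)[CH:8]=[CH:2][CH:4]=[C:6]1C(F)F>>CO[C:9](=O)[C@:6]1(C(F)F)[C:7](C)=[CH:8][CH:2]=[CH:4]1`. As drawn, from left to right, this step is a [1,5]-sigmatropic shift of an acyl group around a cyclopentadiene ring.

Read the drawing with me. The ring has five carbons. In the reactant C7 is the saturated ring carbon, and it bears a methyl group and the ester group, whose carbon is C9. Its neighbour C6 bears the difluoromethyl group. C9-C7 breaks and C9-C6 forms, so C6 becomes the saturated vertex and C7 joins the new diene. In the ring, C7-C8 rises to a double bond and C4-C2 rises to a double bond, while C6-C4 drops to a single bond and C2-C8 drops to a single bond.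

From these structures the forecaster reasoned that a carbonyl carbon should migrate well, because its empty antibonding carbonyl orbital could accept electron density from the diene in a bridged transition state. It expected the barrier to be considerably lower than for a plain alkyl or hydrogen shift. The forecaster judged that the methyl and difluoromethyl groups should shift the barrier only modestly. It thought the difluoromethyl group would make C6 a slightly poorer donor toward C9 and would raise the barrier a little. With two carbon partners of nearly equal kind, the geometry should be close to symmetric. The forecaster guessed one value for the barrier and one shared value for the lengths of C9-C6 and C9-C7, with both partial bonds long. It concluded that the transition state should be central, with C9 roughly midway between C6 and C7.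

Now to the calculation, which locates a saddle point with a single imaginary frequency of 589i cm-1. Start with the breaking bond: the optimised reactant has C9-C7 measuring 1.53 Å at the reactant end of the path, and the saddle point has C9-C7 measuring 1.86 Å at the transition state. The forecast of 2.15 Å for C9-C7 came out 0.29 Å too long. On the forming side, the optimised product has C9-C6 measuring 1.53 Å at the product end of the path, and the saddle point has C9-C6 measuring 1.85 Å at the transition state. The forecast of 2.15 Å for C9-C6 came out 0.30 Å too long. C9-C6 at the transition state, 1.85 Å, and C9-C7, 1.86 Å, are about the same.

Next comes the question of how far each bond has travelled. By bond order is meant the Wiberg bond order in the IAO basis, by charge the IAO charge, at B3LYP-D3(BJ)/def2-SVP. The saddle point has C9-C7 with a bond order of 0.45 at the transition state and C9-C6 with a bond order of 0.46. The ring carries C7-C8 with a bond order of 1.32 and C4-C2 with a bond order of 1.45, the two bonds drawn double in the product. It also carries C6-C4 with a bond order of 1.31 at the transition state and C2-C8 with a bond order of 1.44, the two bonds drawn double in the reactant. C9-C7 has made 52% of its change in bond order at the transition state, and C9-C6 has made 50% of its change in bond order. The two forming and breaking bonds have made 51% of their change in bond order on average. The blind forecast that the transition state would be central holds: the transition state is central. At the transition state, C9-C7 and C9-C6 are about equally far along. C9-C7 makes up 52% of the stretching of the two forming and breaking bonds in the imaginary mode, and C9-C6 makes up 48% of the stretching of the two forming and breaking bonds in the imaginary mode. Along the path the bonds change in one stage. Along the path C9-C7 and C9-C6 change together.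

That leaves the energies. Barriers are counted from the reactant at its lowest located minimum; unless something else is named they are given in enthalpy, in the gas phase, at ωB97M-V/def2-TZVP//B3LYP-D3(BJ)/def2-SVP. For the step as a whole the calculation gives a reaction energy of -0.7 kcal/mol in enthalpy between the separate, relaxed molecules of the two sides at ωB97M-V/def2-TZVP//B3LYP-D3(BJ)/def2-SVP in the gas phase. Reaching the saddle point takes a barrier in enthalpy above the reactant at its lowest located minimum at ωB97M-V/def2-TZVP//B3LYP-D3(BJ)/def2-SVP in the gas phase that comes to 29.8 kcal/mol. The blind forecast of 27.0 kcal/mol for the barrier in enthalpy above the reactant at its lowest located minimum at ωB97M-V/def2-TZVP//B3LYP-D3(BJ)/def2-SVP in the gas phase came out 2.8 kcal/mol too low.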